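A: On seeing the structures, the forecaster thought of an acetyl group that should shift while a small ring closes. The reactant is `C=[C:9](O[CH:8]=[CH2:2])[C:7](C)=O` and the product is `C=[C:9]1O[CH:8]1[CH2:2][C:7](C)=O`.

B: Let me read the drawings myself. In the reactant C9 carries the acetyl carbon C7, a methylene group and the ether oxygen. The oxygen is bonded to C8, and C8 is double-bonded to C2.

A: Yes. Between the two drawings C9-C7 breaks, C7-C2 forms and C9-C8 forms. C8-C2 drops to a single bond. The product has a three-membered ring of C9, the oxygen and C8.

B: And the four reacting atoms C9, C8, C2 and C7 make a ring of four at the saddle point. What did the forecaster make of the height of the climb?

A: The forecaster reasoned that the reactant would give up the conjugation between its carbonyl group and its enol ether double bond. It reasoned that a bond between two trigonal carbons would have to be cut while a new one is made to a distant vinyl terminus. The forecaster pictured the migrating acetyl carbon bridging C9 and C2 in a contorted arrangement, and it thought that the oxygen lone pairs would lend only slight help. The barrier was expected to lie above that of ordinary pericyclic closures.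

B: And the position of the transition state?

A: The forecaster argued that a product with a methylene-bearing oxirane should lie above the reactant. The forecaster concluded that so demanding a step should have a late transition state, and it expected both forming bonds to be fairly short there.

B: Which of the two was expected to be the shorter?

A: The forecaster expected C9-C8 to be the shorter, since it thought that those two carbons would sit close within a small ring. C7-C2 was expected to be the longer, because the forecaster thought that the migrating group would have to reach across.

B: Then the geometry. What does the saddle point look like?

A: The calculation gives 1.75 Å for C9-C8 and 1.72 Å for C7-C2 and 1.77 Å for C9-C7 at the transition state.

B: And how far has each bond changed? Please say what the bond orders mean here.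

A: As a convention, bond orders are Wiberg bond orders in the IAO basis and charges are IAO charges, at B3LYP-D3(BJ)/def2-SVP on the data set's geometries. The calculation gives a bond order of 0.42 for C9-C8 at the transition state, a bond order of 0.69 for C7-C2 and a bond order of 0.61 for C9-C7. For the former double bond it gives a bond order of 1.16 for C8-C2.

B: In shares of the change?

A: On the two forming bonds: C9-C8 has made 42% of its change in bond order, and C7-C2 has made 71% of its change in bond order. On the breaking bond: C9-C7 has made 37% of its change in bond order. Over all three, on average the three forming and breaking bonds stand at 50% of their change in bond order, and the calculation gives a synchronicity of 0.79 at the transition state.

B: Do the charges say anything about the migrating carbon and its target?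

A: The calculation puts 0.34 e on C7 at the transition state and -0.36 e on C2.

B: Now the energies. Under which convention?

A: For the energies, the level is B3LYP-D3/TZVP in the gas phase and the energies are given in electronic energy, unless something else is named; a barrier is counted from the reactant as the data set optimised it on its own. The saddle point and the energies, at B3LYP-D3/TZVP, come from the RGD1 data set, which assigned the saddle point to this reaction with a trained classifier and reports no path followed from it at a DFT level; ours, on the data set's geometries, are the bond orders and charges, at B3LYP-D3(BJ)/def2-SVP.

B: How high is the climb?

A: The calculation gives a barrier of 86.0 kcal/mol in electronic energy at B3LYP-D3/TZVP in the gas phase (above the reactant as the data set optimised it on its own).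

B: And the two sides against each other?

A: The calculation gives a reaction energy of 13.2 kcal/mol in electronic energy at B3LYP-D3/TZVP in the gas phase (between the molecules of the two sides, each as the data set optimised it on its own). For the way back it gives a reverse barrier of 72.8 kcal/mol in electronic energy at B3LYP-D3/TZVP in the gas phase (above the product as the data set optimised it on its own).

B: Then item by item. The barrier?

A: On the barrier: the blind forecast of 58.0 kcal/mol for the barrier in electronic energy at B3LYP-D3/TZVP in the gas phase (above the reactant as the data set optimised it on its own) lies 28.0 kcal/mol under the calculated value.

B: The position of the transition state?

A: On the position: the blind forecast that the transition state would be late does not hold: the transition state is central.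

B: The ring-closing bond?

A: On C9-C8: the blind forecast of 1.90 Å for C9-C8 at the transition state is 0.15 Å longer than the calculated value and counts as a hit.

B: And the bond to the vinyl terminus?

A: On C7-C2: the forecast of 2.15 Å for C7-C2 is 0.43 Å longer than the calculated value.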